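Problem. For the rearrangement `C[C@:9](O)([CH:7]=O)[C@@:6]1(C)C[O:4]1>>C/[C:9](O)=[C:6](/C)C[O:4][CH:7]=O`, how high is the barrier, and which of the two breaking bonds, C6-O4 or C9-C7, is further along at the transition state? On the convention of the answer: barriers are counted from the reactant as the data set optimised it on its own; unless something else is named they are given in electronic energy, in the gas phase, at B3LYP-D3/TZVP. The RGD1 data set reports no path followed from this saddle point at a DFT level; it assigned the saddle point to this reaction with a trained classifier; the energies, at B3LYP-D3/TZVP, are the set's own, and the bond orders and charges are ours, at B3LYP-D3(BJ)/def2-SVP on the set's geometries. The data set lists this step in the opposite direction: the side told here as the reactant is the one that it lists as the product, and the barrier told here is counted from the data set's own energies of the saddle point and of that side.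

Solution. Read the structures as drawn. The reactant `C[C@:9](O)([CH:7]=O)[C@@:6]1(C)C[O:4]1` holds an epoxide whose oxygen O4 is bonded to the quaternary carbon C6 and to a methylene carbon. C6 is bonded to C9, and C9 carries a methyl group, a hydroxyl group and the formyl carbon C7. In the product `C/[C:9](O)=[C:6](/C)C[O:4][CH:7]=O` O4 keeps its methylene carbon and is bonded to C7, which makes a formate ester. Comparing the two drawings, C9-C7 breaks, C6-O4 breaks, C7-O4 forms, and C9-C6 rises to a double bond that bears the hydroxyl group, an enol. The reacting atoms O4, C6, C9 and C7 make a ring of four atoms at the transition state. Between the two drawings the formyl group changes hands from carbon to oxygen, and the epoxide ring is opened.

How high should the barrier be? The forecaster reasoned that a four-centre arrangement of this kind would give poor orbital overlap, which should make the step costly. It reasoned that the opening of the epoxide would give something back. The forecaster thought that the hydroxyl group on C9 and the two methyl groups would support the growing double bond. Weighing these, it expected a barrier on the large side.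

The calculation gives a barrier of 40.9 kcal/mol in electronic energy at B3LYP-D3/TZVP in the gas phase (above the reactant as the data set optimised it on its own). On the height: the blind forecast of 43.0 kcal/mol for the barrier in electronic energy at B3LYP-D3/TZVP in the gas phase (above the reactant as the data set optimised it on its own) was 2.1 kcal/mol too high. For the balance of the two sides the calculation gives a -24.5 kcal/mol reaction energy in electronic energy at B3LYP-D3/TZVP in the gas phase (between the molecules of the two sides, each as the data set optimised it on its own). The way back has a 65.4 kcal/mol reverse barrier in electronic energy at B3LYP-D3/TZVP in the gas phase (above the product as the data set optimised it on its own).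

What does the four-membered ring look like at the saddle point? The forecaster expected the epoxide bond C6-O4 to be stretched but not cleaved, since it thought that breaking this bond would create the alkene character that drives the step. The forecaster argued that the formyl carbon would be electrophilic and that the oxygen should reach it early, so it expected the new bond C7-O4 to be the shorter of the two.

The calculated geometry shows lengths of 1.77 Å for C9-C7 and 2.01 Å for C6-O4 and 1.76 Å for C7-O4 at the transition state. On the epoxide bond: the forecast of 2.05 Å for C6-O4 was 0.04 Å too long, which counts as a hit. On the new ester bond: the forecast of 1.88 Å for C7-O4 was 0.12 Å too long, which counts as a hit. Set side by side, C6-O4 at the transition state, 2.01 Å, is longer than C7-O4, 1.76 Å.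

How far has each bond changed? A word on the terms: by bond order is meant the Wiberg bond order in the IAO basis, by charge the IAO charge, at B3LYP-D3(BJ)/def2-SVP on the data set's geometries. The calculation gives a bond order of 0.27 for C6-O4 at the transition state and a bond order of 0.61 for C9-C7. Between the two carbons that become the enol it gives a bond order of 1.16 for C9-C6. As shares of the whole change, C6-O4 has made 72% of its change in bond order, and C9-C7 has made 34% of its change in bond order. For the forming bond, C7-O4 has made 46% of its change in bond order. On the two breaking bonds that the problem asks about: at the transition state, C9-C7 is less advanced than C6-O4. Over all three, on average the three forming and breaking bonds stand at 50% of their change in bond order at the transition state, and the transition state is central.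

The answer: a barrier of 40.9 kcal/mol in electronic energy at B3LYP-D3/TZVP in the gas phase (above the reactant as the data set optimised it on its own); C6-O4 further along than C9-C7 at the transition state.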